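`C[C:1]1=[CH:3]C(N)[CH:2]=[N:6]1`

A methyl group sits on C1, and an amino group sits on the saturated ring carbon bonded to both C2 and C3: `C[C:1]1=[CH:3]C(N)[CH:2]=[N:6]1>>C[C:1]1=[N:6][CH:2]2C(N)[CH:3]21`. The bonds that change in this step: a carbon-carbon bond forms, a carbon-nitrogen single bond becomes a double bond, a carbon-carbon double bond becomes a single bond and a carbon-nitrogen double bond becomes a single bond; the members of its class, steps that start from one molecule, drawn from a public data set and recomputed here, share this pattern. Of a structure only the changing bonds, and which of them have an atom in common, decide on membership; 10 non-hydrogen atoms is the largest member's size. The reactant is a five-membered ring of four carbons and one nitrogen. C1 is joined by a double bond to C3 and by a single bond to N6, and N6 is joined by a double bond to C2, giving the chain C3, C1, N6, C2 with double, single and double bonds in turn. C2 and C3 each carry one hydrogen, and N6 carries none. C2-C3 forms as a new bond between the two carbons at the ends of that chain. C1-C3 drops to a single bond, C2-N6 drops to a single bond, and C1-N6 rises to a double bond. The product is bicyclic: a three-membered ring of C2, C3 and the amino-bearing carbon shares the new bond with a four-membered ring of C1, N6, C2 and C3. C2 and C3 are the two ring-fusion carbons, each bonded to three ring atoms. The geometries come from B3LYP-D3(BJ)/def2-SVP; the barriers, electronic energies in the gas phase, count from the minimum at the reactant end of the path. Between M06-2X/def2-TZVP and ωB97M-V/def2-TZVP this step's barrier moves by +0.2 kcal/mol: from 66.9 kcal/mol to 67.1 kcal/mol. Eight of ten of the 289 steps of its class computed alike show a move between -2.8 kcal/mol and -1.5 kcal/mol, with a median of -2.1 kcal/mol: this step lies over the upper end of that span. For a next step computed alike expect the barrier at ωB97M-V/def2-TZVP within 0.7 kcal/mol of its barrier at M06-2X/def2-TZVP plus the class's median: the sum lay that near in eight of ten or more of the steps counted. With nothing added this step's barriers at M06-2X/def2-TZVP and at ωB97M-V/def2-TZVP lie 0.2 kcal/mol apart; once the median is added the distance is 2.3 kcal/mol (the sum: 64.8 kcal/mol): outside the allowance; on this step the median added makes the miss larger, not smaller. This step belongs to the 289 steps counted.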